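The bonds to be made and broken in `C[C:4]#[N+:10][C-:2](c1ccccc1)[CH:9]=[C:6](C)[CH3:5]>>C/[CH:4]=[N:10]/[C:2](c1ccccc1)=[CH:9]\[C:6](C)=[CH2:5]` are H5-C4, which forms, and H5-C5, which breaks. The step drawn here, read from left to right, is a [1,6] shift of hydrogen from a methyl group, cis to the dipole on the far carbon of the vinyl group, to the nitrile carbon of a C-vinyl nitrile ylide, giving a 2-azatriene. The reactant `C[C:4]#[N+:10][C-:2]([CH:9]=[C:6](C)[CH3:5])c1ccccc1` carries formal charges on two neighbouring atoms: plus on N10 and minus on C2. C4 bears a methyl group and a triple bond to N10. C2 bears a phenyl group and the vinyl carbon C9. C9 bears one hydrogen and a double bond to C6, and C6 bears two methyl groups, one of which is C5, the carbon that gives up H5. C5 and C4 are linked through the chain of C6, C9, C2 and N10, so H5 passes between the two ends of a six-atom chain. The product `[CH2:5]=[C:6](C)/[CH:9]=[C:2](\[N:10]=[CH:4]\C)c1ccccc1` is neutral. The former H5 now sits on C4, which has a double bond to N10. C5-C6 rises to a double bond, and C5, now a methylene end, bears two hydrogens. C9-C2 rises to a double bond, and C6-C9 drops to a single bond. The geometries come from B3LYP-D3(BJ)/def2-SVP; the barriers, electronic energies in the gas phase, count from the reactant at its lowest located minimum. -0.5 kcal/mol: by so much this step's barrier moves from B3LYP/def2-SVP, 11.5 kcal/mol, to B3LYP-D3(BJ)/def2-SVP, 11.0 kcal/mol. The moves of 166 steps computed alike in its class have the median -1.9 kcal/mol; eight of ten are found in the span from -3.2 kcal/mol to -0.7 kcal/mol: this step lies over the upper end of that span. For a next step computed alike, put the B3LYP-D3(BJ)/def2-SVP barrier at the B3LYP/def2-SVP barrier plus the class's median, allowance 1.3 kcal/mol: in eight of ten cases or more a counted step stayed within the allowance. Left as it stands, this step's 11.5 kcal/mol at B3LYP/def2-SVP lies 0.5 kcal/mol from its barrier at B3LYP-D3(BJ)/def2-SVP; the sum comes to 9.6 kcal/mol with the median, 1.4 kcal/mol away: outside the allowance; for this one step adding the median widens the miss. The 166 steps counted include this step.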